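`CCC(=O)C(C)(C)[c:1]1[n:7][s:8][c:4](=O)[o:3]1>>CCC(=O)C(C)(C)[C:1]#[N+:7][S-:8].O=[C:4]=[O:3]`

`CN(C)C(=O)C(C)(C)[c:1]1[n:7][s:8][c:4](=O)[o:3]1>>CN(C)C(=O)C(C)(C)[C:1]#[N+:7][S-:8].O=[C:4]=[O:3]`

As drawn, from left to right, either reaction is a loss of carbon dioxide from a 1,3,4-oxathiazol-2-one to a nitrile sulfide.

The ring is the same in the propanoyl member and the dimethylcarbamoyl member: five atoms, two of them carbon, and one each of oxygen, nitrogen and sulfur. Going round it from C1, the path runs to N7, S8, C4 and O3, and back to C1. C4 also carries a carbonyl oxygen outside the ring. C1 carries a quaternary carbon with two methyl groups on it. In both reactions two bonds break, C1-O3 and S8-C4, and no new bond joins atoms that were apart. The one group that is changed is the remaining substituent on the quaternary carbon: a propanoyl group, a ketone carbonyl bearing an ethyl group, in the propanoyl member; a dimethylcarbamoyl group, an amide carbonyl bearing two methyl groups on its nitrogen, in the dimethylcarbamoyl member. The quaternary carbon lies between this group and C1, and none of the group's bonds changes as drawn. The products are carbon dioxide, which holds C4 and O3 joined by a double bond, and a nitrile sulfide that keeps the side chain, with a triple bond C1-N7, a formal plus charge on N7 and a formal minus charge on S8.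

Two barriers that lie 1.0 kcal/mol or less apart count as too close to call; both media use one set of geometries, optimised in the gas phase; electronic energy and the level B3LYP-D3(BJ)/def2-SVP apply to every barrier here; either member's barrier starts from the reactant at its lowest located minimum.

The propanoyl member's barrier stands at 31.9 kcal/mol and the dimethylcarbamoyl member's at 32.3 kcal/mol in the gas phase; the gap, 0.4 kcal/mol, is too close to call.

The propanoyl member comes to a barrier of 30.4 kcal/mol in a conductor-like polarizable continuum model of acetonitrile, the dimethylcarbamoyl member to one of 31.5 kcal/mol, a gap of 1.1 kcal/mol with the propanoyl member as the lower.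

The propanoyl member's barrier moves by -1.5 kcal/mol from the gas phase to the conductor-like model of acetonitrile, the dimethylcarbamoyl member's by -0.8 kcal/mol: the gap (the dimethylcarbamoyl member's barrier less the propanoyl member's) goes from +0.4 kcal/mol to +1.1 kcal/mol and so moves by 0.7 kcal/mol.

For the 189 pairs counted in this class, which 157 reactions make up, the sizes of the moves have these medians: 1.1 kcal/mol for a barrier, 0.5 kcal/mol for a gap; for eight of ten gaps the move is 1.3 kcal/mol or less; among the 73 pairs with a called gap in the gas phase the order is the same in the conductor-like model of acetonitrile for 51, the other way round for none and too close to call for 22; this pair is one of those counted.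

With a further pair of the class in view, the gap in the gas phase stands for the gap in the conductor-like model of acetonitrile, give or take 1.3 kcal/mol in eight cases of ten; a barrier by itself moves by 1.1 kcal/mol in the median, at least twice as far as a gap (0.5 kcal/mol); none of these numbers says how accurate the continuum model is.

Worked on this pair: a move of 0.7 kcal/mol, within the allowance of 1.3 kcal/mol; and an order that cannot be called in the gas phase is called in the conductor-like model of acetonitrile: the lower barrier is the propanoyl member's.

How often such an estimate holds was counted on some computed cases of the class; for further cases it may hold less often.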